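Which bonds have to be made and broken in `F[C:2]F.C[C:8](C)=[CH:7]CC#N>>C[C:8]1(C)[C:2](F)(F)[C@H:7]1CC#N`, and what sits at the atoms that react?

Two new bonds have to be made, C2-C8 and C2-C7, both from the same carbon of the left-hand partner. Of the bonds on the left side, none is lost outright: C8-C7 drops to a single bond and remains in the product. The step drawn here, read from left to right, is an addition of a singlet carbene to an alkene (cyclopropanation).

The first reactant, `F[C:2]F`, is difluorocarbene: a neutral carbon, C2, with two fluorine atoms and two bonds in all. The second, `C[C:8](C)=[CH:7]CC#N`, is an open-chain nitrile whose one carbon-carbon double bond lies between C7 and C8. C8 carries two methyl groups; C7 carries one hydrogen and a cyanomethyl group. The product side holds one molecule, `C[C:8]1(C)[C@H:7](CC#N)[C:2]1(F)F`, a cyclopropane whose three ring atoms are C2, C7 and C8. C2 has four bonds there, two of them in the ring. The drawing gives C7 a defined configuration, and it is the one stereocentre of the product: C2 carries two like fluorine atoms and C8 two like methyl groups.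

The level is B3LYP-D3(BJ)/def2-SVP in the gas phase, for geometries and harmonic frequencies too; both reaction energies are taken between the separate, relaxed molecules of the two sides, the reactant side's energy being taken off the product side's; throughout this class two molecules become one; each species counts as an ideal gas at 1 atm, 298.15 K. This step's reaction energy is -56.0 kcal/mol in electronic energy and -38.7 kcal/mol in free energy: a correction of +17.3 kcal/mol. Two molecules end as one, so free motion has turned into vibration: the entropy term alone comes to +14.2 kcal/mol; the remaining +3.1 kcal/mol of the correction comes from zero-point energy and thermal enthalpy. For the 22,021 computed steps of whatever class in which two molecules become one, the largest with 28 non-hydrogen atoms, the correction has a median of +18.1 kcal/mol, and four in five lie between +16.1 kcal/mol and +19.7 kcal/mol; for a step whose class is not counted, that gives: electronic reaction energy plus 18.1 kcal/mol, margin 2.0 kcal/mol. That count is mostly of cycloadditions, though, and a whole class of any kind can lie outside its margin, often at about 15 kcal/mol. The 134 steps counted for this class have their median correction at +16.7 kcal/mol, and four in five of the corrections lie between +16.1 kcal/mol and +17.2 kcal/mol; this step lies over that range. For a further step of the class: add 16.7 kcal/mol to its electronic reaction energy to obtain the one in free energy; margin 0.6 kcal/mol, as far as that range reaches from the median; both margins are on the correction between the two kinds of energy, neither on the level's own error. On this step the coarser rule gives -37.9 kcal/mol against -38.7 kcal/mol computed: 0.8 kcal/mol apart, inside the coarser rule's margin of 2.0 kcal/mol. By the class's median, -56.0 kcal/mol plus 16.7 kcal/mol, the estimate for this step is -39.3 kcal/mol: a gap of 0.6 kcal/mol to the computed -38.7 kcal/mol, inside the class's margin of 0.6 kcal/mol; on this step the class's rule is the closer of the two; since the class's margin is the longer side of the class's range, a step beyond the end nearer the median can still lie inside that margin.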